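The forecaster could see the drawn structures, the list of bonds that change, and the method to be used. It could see no energy, no length and no bond order from the calculation. The step is `[H]/N=C1\C[CH2:7][CH:5]1[CH2:3][CH:8]=O>>[H]/N=C(\C[CH2:7][CH:8]=O)[CH:5]=[CH2:3]`. The reactant `[H]/N=C1\C[CH2:7][CH:5]1[CH2:3][CH:8]=O` is a four-membered ring with an imine on one ring carbon and, on the neighbouring ring carbon C5, a side chain of the methylene C3 and the aldehyde carbon C8. The product `[H]/N=C(/[CH:5]=[CH2:3])C[CH2:7][CH:8]=O` is an open chain. Between the two drawings the ring bond C7-C5 breaks, C8-C3 breaks, and C7-C8 forms. C5-C3 rises to a double bond, which stands next to the imine in the product. The four reacting atoms C7, C5, C3 and C8 make a ring of four at the saddle point.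

The forecaster reasoned that two single bonds are given up while one single bond and one pi bond come back, so that the transition state would carry much loosened bonding at once. It pictured the aldehyde carbon as caught between its old partner C3 and its new partner C7. The forecaster thought that opening the small ring would help the cleavage, and that radical-like character at C5 would be spread onto the neighbouring imine. It reasoned that an acyl carbon would tolerate partial bonding to two carbons better than a plain alkyl carbon would. The forecaster argued that C7 would get no such help, so it expected a barrier above that of ordinary pericyclic steps but below that of a bare ring homolysis. For the geometry it expected the new bond C7-C8 to be still long and the old bond C8-C3 to be stretched considerably. With neither bond near its final state, the forecaster judged that the transition state would be central.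

Now the geometry at the saddle point, where the calculation gives 2.23 Å for C7-C5 and 1.70 Å for C8-C3 and 1.97 Å for C7-C8 at the transition state. On the two breaking bonds, C8-C3 at the transition state, 1.70 Å, is shorter than C7-C5, 2.23 Å. For what follows, bond orders are Wiberg bond orders in the IAO basis and charges are IAO charges, at B3LYP-D3(BJ)/def2-SVP on the data set's geometries. At the aldehyde carbon the calculation gives a bond order of 0.68 for C8-C3 at the transition state and a bond order of 0.52 for C7-C8. The ring bond shows a bond order of 0.28 for C7-C5, and the coming double bond shows a bond order of 1.21 for C5-C3. On how far each breaking bond has come: C7-C5 has made 72% of its change in bond order, and C8-C3 has made 32% of its change in bond order. For the forming bond, C7-C8 has made 52% of its change in bond order. Over all of them, the three forming and breaking bonds have made 52% of their change in bond order on average. The charges on the two atoms that become bonded are given as C7 with a charge of -0.33 e and C8 with a charge of 0.22 e.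

The next question is how high the saddle point stands. For the energies, the level is B3LYP-D3/TZVP in the gas phase and the energies are given in electronic energy, unless something else is named; a barrier is counted from the reactant as the data set optimised it on its own. The RGD1 data set reports no path followed from this saddle point at a DFT level; it assigned the saddle point to this reaction with a trained classifier; the energies, at B3LYP-D3/TZVP, are the set's own, and the bond orders and charges are ours, at B3LYP-D3(BJ)/def2-SVP on the set's geometries. The data set lists this step in the opposite direction: the side told here as the reactant is the one that it lists as the product, and the barrier told here is counted from the data set's own energies of the saddle point and of that side. For the step as told here the calculation gives a barrier in electronic energy at B3LYP-D3/TZVP in the gas phase (above the reactant as the data set optimised it on its own) that comes to 72.1 kcal/mol. Between the two sides it gives a reaction energy in electronic energy at B3LYP-D3/TZVP in the gas phase (between the molecules of the two sides, each as the data set optimised it on its own) that comes to -5.3 kcal/mol. For the way back it gives a 77.4 kcal/mol reverse barrier in electronic energy at B3LYP-D3/TZVP in the gas phase (above the product as the data set optimised it on its own).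

That leaves the four items one by one. On the barrier: the blind forecast of 40.0 kcal/mol for the barrier in electronic energy at B3LYP-D3/TZVP in the gas phase (above the reactant as the data set optimised it on its own) lies 32.1 kcal/mol under the calculated value. On the breaking bond at the aldehyde carbon: the blind forecast of 2.10 Å for C8-C3 at the transition state is 0.40 Å longer than the calculated value. On the forming bond: the forecast of 2.20 Å for C7-C8 is 0.23 Å longer than the calculated value. On the place of the transition state: the blind forecast that the transition state would be central holds: the transition state is central.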